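Two molecules are drawn, one with an ethyl group on the carbon end of its reacting chain and the other with a carbamoyl group on one alkene carbon: `CC/[CH:8]=[N+:9](/C)[O-:2].NC(=O)[CH:4]=[CH2:7]>>CC[C@H:8]1[N:9](C)[O:2][C@@H:4](C(N)=O)[CH2:7]1`. As drawn, from left to right, this step is a 1,3-dipolar cycloaddition of a nitrone to an alkene. In `CC/[CH:8]=[N+:9](/C)[O-:2]` the three atoms of the dipole are C8, N9 and O2. C8 carries the ethyl group and one hydrogen and is doubly bonded to N9. N9 carries a methyl group and a formal positive charge, and O2, bonded to N9 alone, carries a formal negative charge. In `NC(=O)[CH:4]=[CH2:7]` the double bond joins C7 and C4. C7 is a methylene end with two hydrogens, and C4 carries one hydrogen and the carbamoyl group, bonded through its carbonyl carbon. Two bonds form: C8-C7 joins the carbon end of the dipole to the methylene end, and O2-C4 joins the oxygen to the carbon bearing the carbamoyl group. C8-N9 drops to a single bond, and C7-C4 drops to a single bond. The new ring in `CC[C@H:8]1[N:9](C)[O:2][C@@H:4](C(N)=O)[CH2:7]1` has five members, N9 and O2 carry no formal charge, and C8 and C4 are each drawn as stereocentres. Measured from the separated molecules, the two barriers share one level, B3LYP-D3(BJ)/def2-SVP, which also gave geometries and harmonic frequencies; each gas counts as ideal, 1 atm, 298.15 K; in this class two molecules meet at the saddle point. Zero-point energy, thermal enthalpy and entropy all change on the way up; the first two changes, and minus the temperature times the third, make the electronic barrier a free energy of activation. In electronic energy the barrier is 2.6 kcal/mol, in free energy 17.7 kcal/mol: this step's correction comes to +15.1 kcal/mol. At the saddle point the two partners travel and tumble as one body; the free motion that is lost shows in the entropy term, +14.2 kcal/mol by itself. Four in five of 318 counted steps of the class show a correction from +13.6 kcal/mol to +15.5 kcal/mol, median +14.6 kcal/mol; this step's correction lies inside that range. The rule to carry over: electronic barrier plus 14.6 kcal/mol gives the barrier in free energy, within 1.0 kcal/mol for at least four in five counted steps. 2.6 kcal/mol plus 14.6 kcal/mol makes 17.2 kcal/mol; computed: 17.7 kcal/mol; the gap, 0.5 kcal/mol, lies inside the margin.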